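What does the step `CC(=O)C[C@:9]1([Cl:5])[N:1]=[N:7]1>>CC(=O)C[C:9][Cl:5].[N:1]#[N:7]` do to its bonds, and what barrier does it carry? On C9 of the reactant `CC(=O)C[C@:9]1([Cl:5])[N:1]=[N:7]1` sit a chlorine, Cl5, and a methylene group, and that methylene group carries an acetyl group, a ketone carbonyl capped by a methyl group. Next to C9 stand N1 and N7; each of these nitrogens is bonded to C9 and to the other nitrogen and carries no further substituent, and a double bond joins the two. The ring of this molecule is three-membered, made up of one carbon and two nitrogens, and its carbon has four single bonds, two inside the ring and two outside it. No atom in the drawing bears a formal charge. As drawn, from left to right, this step is a loss of dinitrogen from a diazirine to a carbene. Two bonds break, C9-N1 and C9-N7, and these are the two ring bonds at C9. N1-N7 rises to a triple bond, and this pair of atoms departs as a molecule of its own, `[N:1]#[N:7]`. The methylene group, the carbonyl and the methyl group are drawn alike on both sides of the arrow, and C9-Cl5 is drawn as a single bond on both sides. New in the other product, `CC(=O)C[C:9][Cl:5]`, is a carbon C9 with two neighbours, Cl5 and the methylene group, where the reactant had four bonds at that atom. Geometries from B3LYP-D3(BJ)/def2-SVP; on them electronic energies in the gas phase, barriers from the reactant at its lowest located minimum. 35.3 kcal/mol at B3LYP/def2-SVP, 35.6 kcal/mol at B3LYP-D3(BJ)/def2-SVP: this step's barrier moves by +0.3 kcal/mol between the two. Its class, 53 steps computed alike, has a median of -0.3 kcal/mol for that change, with eight of ten from -0.9 kcal/mol to +0.6 kcal/mol: this step lies inside that span. The class's median move, -0.3 kcal/mol, is small: what counts on a next step of this class computed alike is the allowance: the barrier at B3LYP/def2-SVP with the median added came within 0.9 kcal/mol of the barrier at B3LYP-D3(BJ)/def2-SVP in eight of ten or more of these steps. For this step too the sum came within the allowance: 35.0 kcal/mol, 0.6 kcal/mol from its barrier at B3LYP-D3(BJ)/def2-SVP; with nothing added the two barriers lie 0.3 kcal/mol apart; this step is itself among the 53 steps counted.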